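Let us put the step on the board and read it slowly: `CC[C:2]#[N+:1][CH2-:5].COC(=O)C[C:3]#[CH:8]>>CC[C:2]1=[N:1][CH2:5][C:3](CC(=O)OC)=[CH:8]1`. In the left partner an ethyl group sits on C2, N1 stands between C2 and C5 with the formal positive charge, and C5 is a methylene end with the formal negative charge. In the right partner C3 and C8 are the two carbons of the triple bond: C8 is the terminal one and bears a hydrogen, while C3 carries a methylene that links it to the ester group. Now the bonds. C2-C8 forms, and C5-C3 forms. C8-C3 and N1-C2 are each drawn triple on the left and double on the right. The product as drawn is a five-membered ring with one nitrogen and two double bonds in it.

As drawn, from left to right, this step is a 1,3-dipolar cycloaddition of a nitrile ylide to an alkyne.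

So we have one saddle point to talk about. Is there one height to write beside it, or several? Does the answer depend on where we put the zero? On the method? On the surroundings? Let us fix our convention: unless something else is named, barriers are counted from the separated molecules and given in electronic energy, in the gas phase, at ωB97M-V/def2-TZVP//B3LYP-D3(BJ)/def2-SVP. For this step the calculation gives a barrier of 8.0 kcal/mol above the separated molecules, in electronic energy at ωB97M-V/def2-TZVP//B3LYP-D3(BJ)/def2-SVP in the gas phase.

Now the zero. Two partners can also sit together in a complex, a minimum at the reactant end of the path, and that gives us a second place to count from. Our saddle point then carries a barrier of 11.6 kcal/mol above the complex of the two partners, in electronic energy at ωB97M-V/def2-TZVP//B3LYP-D3(BJ)/def2-SVP in the gas phase. How far apart do the two zeros lie on the level of the geometries themselves? Counted from the complex of the two partners the barrier in electronic energy at B3LYP-D3(BJ)/def2-SVP in the gas phase is 4.3 kcal/mol higher than counted from the separated molecules. The depth of the complex is no sharp number here: in a double-zeta basis close partners borrow each other's basis functions, and that lowers both the complex and the transition state by a few kcal/mol against the separated molecules.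

Next we keep the structures and change the method. What does each method make of this saddle point? On the geometries optimised at B3LYP-D3(BJ)/def2-SVP, the saddle point's and those of the minima on both sides, the barrier in electronic energy above the separated molecules in the gas phase comes to 5.7 kcal/mol at B3LYP-D3(BJ)/def2-SVP, 9.4 kcal/mol at B3LYP/6-31G(d), 4.2 kcal/mol at B3LYP-D3(BJ)/6-31G(d), 9.1 kcal/mol at ωB97X-D/def2-TZVP and 8.0 kcal/mol at ωB97M-V/def2-TZVP.

Let us write the shifts out one at a time. With B3LYP-D3(BJ)/def2-SVP as the reference, B3LYP/6-31G(d)//B3LYP-D3(BJ)/def2-SVP gives a barrier, counted from the separated molecules, that is 3.7 kcal/mol higher, in electronic energy in the gas phase. Next on the board, with B3LYP-D3(BJ)/def2-SVP as the reference, B3LYP-D3(BJ)/6-31G(d)//B3LYP-D3(BJ)/def2-SVP gives a barrier, counted from the separated molecules, that is 1.5 kcal/mol lower, in electronic energy in the gas phase. And for the third, with B3LYP-D3(BJ)/def2-SVP as the reference, ωB97X-D/def2-TZVP//B3LYP-D3(BJ)/def2-SVP gives a barrier, counted from the separated molecules, that is 3.4 kcal/mol higher, in electronic energy in the gas phase.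

Last come the surroundings. What happens to the count once a continuum is placed around the molecules? Going from the gas phase to a conductor-like polarizable continuum model of acetonitrile at B3LYP-D3(BJ)/def2-SVP, in electronic energy, raises the barrier, counted from the separated molecules, by 2.0 kcal/mol; going from the gas phase to the SMD (solvation model based on density) continuum model of acetonitrile at B3LYP-D3(BJ)/def2-SVP, in electronic energy, raises the barrier, counted from the separated molecules, by 2.2 kcal/mol. We turn to the second solvent. Going from the gas phase to a conductor-like polarizable continuum model of toluene at B3LYP-D3(BJ)/def2-SVP, in electronic energy, raises the barrier, counted from the separated molecules, by 1.1 kcal/mol; going from the gas phase to the SMD (solvation model based on density) continuum model of toluene at B3LYP-D3(BJ)/def2-SVP, in electronic energy, raises the barrier, counted from the separated molecules, by 1.3 kcal/mol.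

And where does the step lead? The path ends with a reaction energy that comes to -94.0 kcal/mol between the minima at the two ends of the path, in electronic energy at ωB97M-V/def2-TZVP//B3LYP-D3(BJ)/def2-SVP in the gas phase. The calculation also shows a reaction energy that comes to -90.3 kcal/mol between the minima at the two ends of the path, in electronic energy at B3LYP-D3(BJ)/def2-SVP in the gas phase.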